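`o1[cH:7][cH:3][cH:8][cH:5]1.O=C1C=C(Cl)C(=O)[CH:9]=[CH:6]1`

Trace the ring in which the bonds change: C7, C3, C8, C5, C9, C6 and back to C7. At the saddle point these reacting atoms form a ring of six atoms, and its shape is endo. Four of them come from the furan `c1ccoc1`, whose labelled form is `o1[cH:7][cH:3][cH:8][cH:5]1`. The other two, C9 and C6, come from the chlorinated quinone `O=C1C=CC(=O)C(Cl)=C1`, drawn with labels as `O=C1C=C(Cl)C(=O)[CH:9]=[CH:6]1`; they are the two carbons of the ring double bond that carries no chlorine.

What has to happen to reach `O=C1C=C(Cl)C(=O)[C@H:9]2[C@@H:6]1[C@H:7]1[CH:3]=[CH:8][C@@H:5]2O1`? C7-C6 forms and C5-C9 forms. C7-C3 drops to a single bond, and so does C8-C5. C3-C8 rises to a double bond. C6-C9 drops to a single bond. The oxygen of the furan stays bonded to C7 and C5, so in the product it bridges the new carbon ring.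

That is all the drawing tells. How high is the barrier? And how far does the answer depend on the level at which the energy is evaluated? Before any number can be read, the convention has to be known: the level is B3LYP-D3(BJ)/def2-SVP in the gas phase and the energies are given in electronic energy, unless something else is named; a barrier is counted from the separated molecules. The saddle point and the minima on both sides were optimised at that level; every other level is a single point on those structures.

What does the geometry's own level give for the climb? It comes out as a barrier of 11.5 kcal/mol in electronic energy above the separated molecules at B3LYP-D3(BJ)/def2-SVP in the gas phase. What does another basis set of like size give? The answer is a barrier of 10.3 kcal/mol in electronic energy above the separated molecules at B3LYP-D3(BJ)/6-31G(d)//B3LYP-D3(BJ)/def2-SVP in the gas phase. And the triple-zeta basis set? Here the calculation finds a barrier of 15.1 kcal/mol in electronic energy above the separated molecules at B3LYP-D3(BJ)/def2-TZVP//B3LYP-D3(BJ)/def2-SVP in the gas phase. Then the other functionals: one yields a barrier of 6.4 kcal/mol in electronic energy above the separated molecules at PBE0-D3(BJ)/def2-SVP//B3LYP-D3(BJ)/def2-SVP in the gas phase. The remaining one returns a barrier of 15.6 kcal/mol in electronic energy above the separated molecules at ωB97X-D/def2-TZVP//B3LYP-D3(BJ)/def2-SVP in the gas phase.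

Is the product side equally open to question? The same five levels speak in the same order. The geometry's own level has a reaction energy in electronic energy between the separate, relaxed molecules of the two sides at B3LYP-D3(BJ)/def2-SVP in the gas phase that comes to -6.9 kcal/mol. Next stands a reaction energy in electronic energy between the separate, relaxed molecules of the two sides at B3LYP-D3(BJ)/6-31G(d)//B3LYP-D3(BJ)/def2-SVP in the gas phase that comes to -8.6 kcal/mol. Then comes a reaction energy in electronic energy between the separate, relaxed molecules of the two sides at B3LYP-D3(BJ)/def2-TZVP//B3LYP-D3(BJ)/def2-SVP in the gas phase that comes to -2.3 kcal/mol. The fourth level gives a reaction energy in electronic energy between the separate, relaxed molecules of the two sides at PBE0-D3(BJ)/def2-SVP//B3LYP-D3(BJ)/def2-SVP in the gas phase that comes to -16.4 kcal/mol. The fifth has a reaction energy in electronic energy between the separate, relaxed molecules of the two sides at ωB97X-D/def2-TZVP//B3LYP-D3(BJ)/def2-SVP in the gas phase that comes to -9.3 kcal/mol.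

What remains to be known is each shift of the barrier against the geometry's own level. In electronic energy in the gas phase, the change from B3LYP-D3(BJ)/def2-SVP to B3LYP-D3(BJ)/6-31G(d)//B3LYP-D3(BJ)/def2-SVP lowers the barrier, counted from the separated molecules, by 1.2 kcal/mol. In electronic energy in the gas phase, the change from B3LYP-D3(BJ)/def2-SVP to B3LYP-D3(BJ)/def2-TZVP//B3LYP-D3(BJ)/def2-SVP raises the barrier, counted from the separated molecules, by 3.6 kcal/mol. In electronic energy in the gas phase, the change from B3LYP-D3(BJ)/def2-SVP to PBE0-D3(BJ)/def2-SVP//B3LYP-D3(BJ)/def2-SVP lowers the barrier, counted from the separated molecules, by 5.1 kcal/mol. In electronic energy in the gas phase, the change from B3LYP-D3(BJ)/def2-SVP to ωB97X-D/def2-TZVP//B3LYP-D3(BJ)/def2-SVP raises the barrier, counted from the separated molecules, by 4.1 kcal/mol.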